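Which bonds have to be made and broken in `CC(C)[CH2:4][S:7][S@:5](C)=[O:3]>>CC(C)[CH:4]=[S:7].C[S:5][OH:3]`? H4-O3 forms, H4-C4 breaks and S7-S5 breaks. The step drawn here, read from left to right, is a syn elimination of a thiosulfinate over five centres, giving a thiocarbonyl compound and a sulfenic acid.

What do you have on the left? In `CC(C)[CH2:4][S:7][S@:5](C)=[O:3]`, C4 is a methylene carbon that carries an isopropyl group and is bonded to S7. S7 is bonded to S5, which carries a methyl group and a double bond to O3, and S5 is drawn as a stereocentre. And on the right? The thiocarbonyl compound `CC(C)[CH:4]=[S:7]` contains C4 and S7, and you can see one hydrogen left on C4 beside the isopropyl group. C4-S7 rises to a double bond. The sulfenic acid `C[S:5][OH:3]` contains S5 and O3, and H4 passes from C4 to O3. S5-O3 drops to a single bond, and S5 bears no stereo mark in this molecule.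

The energies are electronic, in the gas phase; the geometries come from B3LYP-D3(BJ)/def2-SVP and stay the same at both levels; reaction energies are differences between the separate, relaxed molecules of the two sides. At B3LYP-D3(BJ)/def2-SVP this step's reaction energy is 16.6 kcal/mol; at ωB97M-V/def2-TZVP it is 20.1 kcal/mol, a shift of +3.5 kcal/mol. Over 83 counted steps of this class, shifts run from +2.8 kcal/mol to +6.3 kcal/mol in eight cases of ten, with a median of +4.9 kcal/mol; among those counted, this step lies inside that span. On a further step of the class, the class's rule gives that step's reaction energy at ωB97M-V/def2-TZVP as the one at B3LYP-D3(BJ)/def2-SVP plus 4.9 kcal/mol; 2.1 kcal/mol is the margin (how far that span reaches from its median); the margin is on the shift between the two levels alone, not on how accurate either level is. On this step: 16.6 kcal/mol plus 4.9 kcal/mol gives 21.5 kcal/mol; the value computed at ωB97M-V/def2-TZVP is 20.1 kcal/mol, a gap of 1.4 kcal/mol, inside the margin.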